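Which molecules stand on each side of the step `CO[C@@:9]12[CH:5]=[CH:3][C@@H:8]([CH2:11][CH2:10]1)[C:4](C#N)=[C:6]2C>>CO[c:9]1[cH:5][cH:3][cH:8][c:4](C#N)[c:6]1C.[CH2:11]=[CH2:10]`, and which bonds differ between them?

C9 carries a methoxy group, and its neighbour C6 carries a methyl group; C4, joined to C6 by a double bond, carries the cyano group, and C8, the neighbour of C4, carries one hydrogen.

The step drawn here, read from left to right, is a retro-Diels-Alder loss of an alkene from a bicyclooctadiene to an arene.

The reactant is a bicyclic molecule with C9 and C8 as its bridgeheads, linked by three bridges of two carbons each. One bridge is C5 and C3, with a double bond between them; the second is C6 and C4, also with a double bond between them; the third is the saturated pair C10 and C11, two methylene carbons, with C10 bound to C9 and C11 bound to C8. On the product side stand two separate molecules. One is a substituted benzene whose ring is made of C9, C5, C3, C8, C4 and C6, the two bridgeheads and the two unsaturated bridges of the reactant. The other is ethene, made of C10 and C11 alone. C9-C10 breaks and C8-C11 breaks, and these are the two bonds that are lost. No new bond joins two atoms that stood apart in the reactant. C11-C10 rises to a double bond.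

Both levels are run on one set of geometries, from B3LYP-D3(BJ)/def2-SVP; reaction energies are differences between the separate, relaxed molecules of the two sides; all energies are electronic energies in the gas phase. For this step the calculation gives a reaction energy of -10.5 kcal/mol at B3LYP/def2-SVP and of -2.4 kcal/mol at B3LYP-D3(BJ)/def2-SVP, a shift of +8.1 kcal/mol. For this class (149 counted steps), the shift has a median of +8.0 kcal/mol, eight of ten from +7.2 kcal/mol to +9.4 kcal/mol; among those counted, this step lies inside that span. For a further step of this class, the class's rule gives its reaction energy at B3LYP-D3(BJ)/def2-SVP as the one at B3LYP/def2-SVP plus 8.0 kcal/mol, allowing 1.4 kcal/mol (how far the span above reaches from its median); what the margin covers is the shift's spread among the counted steps, not the error of either level. Applied to this step, the rule turns -10.5 kcal/mol into -2.5 kcal/mol (plus 8.0 kcal/mol); the value computed at B3LYP-D3(BJ)/def2-SVP is -2.4 kcal/mol, 0.1 kcal/mol away, inside the margin.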